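At the reactant end of the path stand two molecules, the alkene `C=C(C)CC(=O)OC` and the peracid `CC(=O)OO`. The step as drawn runs `COC(=O)C[C:7](C)=[CH2:5].C[C:2](=[O:3])[O:1][OH:6]>>COC(=O)C[C@@:7]1(C)[CH2:5][O:6]1.C[C:2]([OH:3])=[O:1]`. As drawn, from left to right, this step is an epoxidation of an alkene by a peracid (the Prilezhaev reaction).

In the alkene, C5 is a methylene end joined by a double bond to C7, and C7 also bears a methyl group and a methylene link to the ester group. In the peracid, C2 bears a methyl group, a doubly bonded O3 and a singly bonded O1; O1 is joined to O6, and O6 carries H6. At this end of the drawing, O6 has no bond to C5 or C7, and H6 has none to O3. Across the arrow, O6 is bound to C5 and C7 and has lost O1 and H6, while the former H6 is bound to O3. Three bonds form, C5-O6, C7-O6 and H6-O3, and two break, O6-H6 and O6-O1. C5-C7 drops to a single bond, O1-C2 rises to a double bond, and C2-O3 drops to a single bond. C5 and C7 stay joined to each other in the drawing, so O6 closes a ring with them. One product, `COC(=O)C[C@@]1(C)CO1`, holds a three-membered ring. The other product is `CC(=O)O`.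

Energies are given in electronic energy at B3LYP-D3(BJ)/def2-SVP in the gas phase and a barrier is counted from the complex of the two partners, unless something else is named. The bond orders are of Wiberg's kind, in the IAO basis. The atoms to watch along the path are O6 and H6: the point at 1% of the stretch of the path in which the bonds change has an electronic energy at B3LYP-D3(BJ)/def2-SVP in the gas phase of 10.3 kcal/mol above the complex of the two partners, with 2.41 Å for C5-O6 (bond order 0.06), 2.49 Å for C7-O6 (0.04), 1.72 Å for H6-O3 (0.10), 0.99 Å for O6-H6 (0.75), 1.49 Å for O6-O1 (0.90). Where on this stretch does the transition state lie? The transition state comes at 35% of the stretch of the path in which the bonds change. How high does the energy stand there? In the calculation the climb to it is a 19.4 kcal/mol barrier in electronic energy above the complex of the two partners at B3LYP-D3(BJ)/def2-SVP in the gas phase. Right beside it stands a 29.0 kcal/mol barrier in electronic energy above the complex of the two partners at ωB97M-V/def2-TZVP//B3LYP-D3(BJ)/def2-SVP in the gas phase. How far have the forming and breaking bonds come at that point? Early or late is judged here by the bond orders: on average the several forming and breaking bonds have come 27% of their way at the transition state (early under 40%, late over 60%), which makes it early; the place on the way, in per cent of the stretch, is a second measure.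

The path has a single stage. Do the bonds change together or one after the other? Along the path H6-O3 lags behind O6-O1, and along the path H6-O3 and O6-H6 change together. At what point of the stretch have O6-O1 and H6-O3 gone through the midpoint of their change? O6-O1 has made half of its change by 37% of the stretch of the path in which the bonds change, and H6-O3 has made half of its change by 76% of that stretch.

Toward the close of the stretch, the labels to read are H6-O3 and O6-H6: the point at 97% of the stretch of the path in which the bonds change has an electronic energy at B3LYP-D3(BJ)/def2-SVP in the gas phase of 32.2 kcal/mol below the complex of the two partners, with 1.43 Å for C5-O6 (bond order 0.94), 1.65 Å for C7-O6 (0.78), 1.00 Å for H6-O3 (0.71), 1.62 Å for O6-H6 (0.15), 2.40 Å for O6-O1 (0.01). At 97% of that stretch the path is not yet at its end: the energy there lies 20.3 kcal/mol above the minimum at the product end of the path. The calculation gives a reaction energy that comes to -52.5 kcal/mol in electronic energy between the minima at the two ends of the path at B3LYP-D3(BJ)/def2-SVP in the gas phase.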